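`O=[C:8]=[CH:5]Cl.C[Si](C)(C)OC[CH:4]=[O:3]`

The two reactions differ in one atom: the halogen on C5 is chlorine in the chloro member, `O=C=CCl`, and bromine in the bromo member, `O=C=CBr`. The other reactant is the same molecule in both, `C[Si](C)(C)OC[CH:4]=[O:3]`, and its carbonyl carbon C4 and oxygen O3 take part in the reaction. For the chloro member the labelled reaction is `O=[C:8]=[CH:5]Cl.C[Si](C)(C)OC[CH:4]=[O:3]>>C[Si](C)(C)OC[C@H:4]1[C@@H:5](Cl)[C:8](=O)[O:3]1`. Two new bonds form: C5-C4 and C8-O3. C5-C8 drops to a single bond, and C4-O3 drops to a single bond. The product of each reaction holds a four-membered ring.

The exchange therefore lies directly on the reacting atoms: the halogen sits on C5, an atom that gains a bond. Three questions are open. What does the exchange of one halogen for the other do to the barrier? What does each transition state look like at the two new bonds? Where does each reaction end?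

Unless something else is named, an energy here is an electronic energy at ωB97M-V/def2-TZVP on geometries from B3LYP-D3(BJ)/def2-SVP in the gas phase, and a barrier is counted from the separated molecules. For the exchange on C5, from the bromo member to the chloro member the barrier in electronic energy above the separated molecules at ωB97M-V/def2-TZVP//B3LYP-D3(BJ)/def2-SVP in the gas phase goes down by 1.6 kcal/mol, from 17.3 kcal/mol to 15.7 kcal/mol.

The transition state of each member is the next thing to examine. By bond order is meant the Wiberg bond order in the IAO basis, at B3LYP-D3(BJ)/def2-SVP. The halogen stands on C5. The next bond to ask about is C5-C4: how long is it in each member, and what share of its change in bond order has it made? C8-O3, the other new bond, joins the neighbour of C5 to the oxygen, and the two questions apply there as well. In the calculation, the two members are about the same in the C5-C4 distance, the C8-O3 distance, the share of its change in bond order that C5-C4 has made and the share of its change in bond order that C8-O3 has made, all at the transition state. As to where the saddle point stands along the reaction, the transition state is early in both members.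

Both reactions end in a product with the halogen still on C5, `C[Si](C)(C)OC[C@@H]1OC(=O)[C@@H]1Cl` and `C[Si](C)(C)OC[C@@H]1OC(=O)[C@@H]1Br`. Set side by side, the reaction energy in electronic energy between the separate, relaxed molecules of the two sides at ωB97M-V/def2-TZVP//B3LYP-D3(BJ)/def2-SVP in the gas phase for the bromo member, -38.3 kcal/mol, and that for the chloro member, -39.2 kcal/mol, are about the same.

A remaining question is how far the effect hangs on the level of theory, and the geometry's own level supplies a second pair of barriers: the barrier in electronic energy above the separated molecules at B3LYP-D3(BJ)/def2-SVP in the gas phase for the bromo member, 11.9 kcal/mol, is higher than that for the chloro member, 9.5 kcal/mol.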